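`C=CC[N+:6](=[CH2:8])[O-:3].C1C[CH:2]=[CH:4]1`

What happens to the barrier of this cycloaddition when the allyl group on N6 is replaced by a phenyl group?

Let us begin with what is drawn. The allyl member reacts as `C=CC[N+:6](=[CH2:8])[O-:3].C1C[CH:2]=[CH:4]1>>C=CC[N:6]1[CH2:8][C@@H:4]2CC[C@@H:2]2[O:3]1`. Its dipole is `C=CC[N+:6](=[CH2:8])[O-:3]`, and its partner is `[CH:2]1=[CH:4]CC1`, a four-membered ring with one double bond, between C4 and C2. In the phenyl member the dipole is `[CH2:8]=[N+:6]([O-:3])c1ccccc1`, and the partner stays as it was. The varied group sits on N6, the middle atom of the dipole. In the allyl member a methylene carbon joins N6 to a carbon-carbon double bond; in the phenyl member a carbon of a six-membered ring stands directly on N6. N6 gains no new bond itself, but both of its neighbours do: C8-C4 forms and O3-C2 forms. C8-N6 drops to a single bond, and so does C4-C2. The atoms N6, C8, C4, C2 and O3 end up in a new five-membered ring, fused to the four-membered one.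

What would one expect from these structures alone? The forecaster reasoned that the phenyl ring would conjugate with the dipole. That conjugation should stabilize the starting molecule and spread its frontier orbitals over the ring. More distortion would then be needed to reach the transition state. The forecaster pictured the phenyl ring as getting in the way of the incoming alkene. It thought the allyl chain, joined through a saturated carbon, would keep the frontier orbitals on the dipole and could rotate away from the incoming ring. The forecaster argued that conjugation could also lower the accepting orbital of the phenyl dipole and offset part of this. The forecaster concluded that the allyl member would have the lower barrier, and it guessed the size of the gap.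

Here the level is ωB97M-V/def2-TZVP//B3LYP-D3(BJ)/def2-SVP in the gas phase, energies are told in electronic energy and a barrier is measured from the separated molecules, save where something else is named. The members are compared by their endo transition states, and the exo ones are left out. The blind forecast that the allyl member would have the lower barrier does not hold: the barrier in electronic energy above the separated molecules at ωB97M-V/def2-TZVP//B3LYP-D3(BJ)/def2-SVP in the gas phase for the allyl member, 14.5 kcal/mol, is higher than that for the phenyl member, 10.0 kcal/mol. As for the size of the gap, the blind forecast of 2.0 kcal/mol for the gap by which the allyl member would lie below the other, both barriers taken in electronic energy above the separated molecules at ωB97M-V/def2-TZVP//B3LYP-D3(BJ)/def2-SVP in the gas phase, came out 6.5 kcal/mol too large. In the direct comparison of the two members, the barrier in electronic energy above the separated molecules at ωB97M-V/def2-TZVP//B3LYP-D3(BJ)/def2-SVP in the gas phase of the allyl member lies 4.5 kcal/mol above that of the phenyl member.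

Now to each transition state. The group stands on N6, next to C8 and O3. The bonds to ask about are C8-C4 and O3-C2, the two that form. By bond order is meant the Wiberg bond order in the IAO basis, by charge the IAO charge, at B3LYP-D3(BJ)/def2-SVP. In the calculation, the two members are about the same in the share of its change in bond order that C8-C4 has made, the share of its change in bond order that O3-C2 has made, the charge on C8, the charge on C4 and the charge on C2, all at the transition state. The transition state is early in both members.

O3 is bonded directly to N6 in both structures. Set side by side, the transition states show O3 with a charge of -0.46 e at the transition state of the phenyl member and O3 with a charge of -0.44 e at the transition state of the allyl member.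

What remains is where the step ends. Both products hold the five-membered ring described above. At that end of the path, the reaction energy in electronic energy between the separate, relaxed molecules of the two sides at ωB97M-V/def2-TZVP//B3LYP-D3(BJ)/def2-SVP in the gas phase for the phenyl member, -47.0 kcal/mol, is lower than that for the allyl member, -44.4 kcal/mol. Finally, the barrier in electronic energy above the separated molecules at B3LYP-D3(BJ)/def2-SVP in the gas phase for the allyl member, 9.0 kcal/mol, is higher than that for the phenyl member, 3.7 kcal/mol.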